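Look at the two drawn structures before anything else. The hydrogen member is `COC(=O)CN=O`, and its whole step is `C[O:2][C:4](=O)[CH2:6][N:5]=O>>O=[C:4]=[CH2:6].C[O:2][N:5]=O`. The methyl member is `C[O:2][C:4](=O)[CH:6](C)[N:5]=O`. In both, C6 carries the nitroso nitrogen N5 on one side and the ester carbon C4 on the other, and C4 carries the methoxy oxygen O2. What has to happen? O2-N5 forms, C6-N5 breaks and C4-O2 breaks, and the four reacting atoms make a ring of four atoms at the transition state. A ketene and methyl nitrite leave.

Where does the one change sit? It sits on C6 itself, an atom that gives up its bond to nitrogen. You swap a hydrogen there for a methyl group and touch nothing else.

What would you say from the structures alone? The forecaster reasoned that C6 turns trigonal as its link to C4 takes on double-bond character, and that an alkyl group should stabilise such a developing double bond. It reasoned that the substituted ketene should be the more stable product relative to its precursor, and that a product-like transition state would inherit part of that benefit. The forecaster thought that the methyl group would also weaken the bond from C6 to nitrogen. It judged the opposing effects to be the smaller ones, so it expected the methyl member to have the lower barrier by a small margin.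

A word on conventions: energies are given in electronic energy at ωB97M-V/def2-TZVP//B3LYP-D3(BJ)/def2-SVP in the gas phase, unless something else is named, and a barrier is counted from the minimum at the reactant end of the path. On the order of the two barriers, the blind forecast that the methyl member would have the lower barrier does not hold: the barrier in electronic energy above the minimum at the reactant end of the path at ωB97M-V/def2-TZVP//B3LYP-D3(BJ)/def2-SVP in the gas phase for the hydrogen member, 54.9 kcal/mol, is lower than that for the methyl member, 60.1 kcal/mol. The blind forecast of 2.0 kcal/mol for the gap by which the methyl member would lie below the other, both barriers taken in electronic energy above the minimum at the reactant end of the path at ωB97M-V/def2-TZVP//B3LYP-D3(BJ)/def2-SVP in the gas phase, came out 7.2 kcal/mol too large. From one member to the other, the barrier in electronic energy above the minimum at the reactant end of the path at ωB97M-V/def2-TZVP//B3LYP-D3(BJ)/def2-SVP in the gas phase of the methyl member lies 5.2 kcal/mol above that of the hydrogen member.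

Now look at each transition state in turn. For what comes next, the bond orders are of Wiberg's kind, in the IAO basis, at B3LYP-D3(BJ)/def2-SVP. The group stands on C6. The bond to ask about is C6-N5. In the calculation, at the transition state of the hydrogen member, C6-N5 is further along than O2-N5, and at the transition state of the methyl member, C6-N5 is further along than O2-N5. How far has the ester bond come? Here C4-O2 has made 67% of its change in bond order at the transition state of the hydrogen member, while C4-O2 has made 72% of its change in bond order at the transition state of the methyl member. For the remaining quantities, the two members are about the same in the mean share of their change in bond order that the three forming and breaking bonds have made, the share of its change in bond order that O2-N5 has made, the share of its change in bond order that C6-N5 has made and the synchronicity, all at the transition state. As for the position on the path, the transition state is late in both members.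

Where does the step end? The computed end points say that the reaction energy in electronic energy between the minima at the two ends of the path at ωB97M-V/def2-TZVP//B3LYP-D3(BJ)/def2-SVP in the gas phase for the methyl member, 29.7 kcal/mol, is higher than that for the hydrogen member, 26.6 kcal/mol. At this level and between these minima, the forecast that the substituted ketene would be the more stable product relative to its precursor does not hold.

One further look, at the geometry's own method. The hydrogen member has a 47.5 kcal/mol barrier in electronic energy above the minimum at the reactant end of the path at B3LYP-D3(BJ)/def2-SVP in the gas phase for the hydrogen member. The methyl member has a 51.6 kcal/mol barrier in electronic energy above the minimum at the reactant end of the path at B3LYP-D3(BJ)/def2-SVP in the gas phase for the methyl member.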